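Take the drawing `O=C(C(F)(F)F)[c:6]1nc[cH:1][n:8][n:5]1.C1COC(C[C:7]#[CH:4])O1>>O=C(C(F)(F)F)[c:6]1nc[cH:1][cH:4][c:7]1CC1OCCO1.[N:8]#[N:5]` at its reacting atoms. In the triazine, C6 carries a trifluoroacetyl group through the ketone carbon, and C1 carries a hydrogen. C6 has N5 on one side and the unlabelled ring nitrogen on the other; C1 has N8 on one side and a ring carbon with a hydrogen on the other, and N5 and N8 are joined to each other. In the alkyne, C4 is the terminal carbon with a hydrogen, and C7 carries a methylene group, which leads to the acetal carbon of a five-membered ring with two oxygens. As drawn, from left to right, this step is a Diels-Alder reaction of a triazine or pyridazine with an alkyne in which dinitrogen leaves in the same kinetic step. From the saddle point the path followed at this level leads down to the aromatic ring and dinitrogen and passes the bicyclic adduct's geometry without stopping at a minimum.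

Two bonds form: C6-C7 and C1-C4. Two bonds break: C6-N5 and N8-C1. N5 and N8 leave the ring as dinitrogen, `N#N`, a molecule with a triple bond between them. C7-C4, a triple bond in the alkyne, is a bond of the new ring in `O=C([c:6]1nc[cH:1][cH:4][c:7]1CC1OCCO1)C(F)(F)F`. That new ring is a six-membered ring with one nitrogen, a pyridine. In it C6 bears the trifluoroacetyl group, its neighbour C7 bears the methylene group with the acetal, and C4 and C1 each bear a hydrogen.

Geometries from B3LYP-D3(BJ)/def2-SVP; on them electronic energies in the gas phase, barriers from the separated molecules. At M06-2X/def2-TZVP this step's barrier is 20.3 kcal/mol, at ωB97M-V/def2-TZVP 19.7 kcal/mol: a move by -0.6 kcal/mol. The moves of 296 steps computed alike in its class have the median -0.5 kcal/mol; the middle eight tenths reach from -1.0 kcal/mol to -0.1 kcal/mol: this step lies inside that span. The class's median move, -0.5 kcal/mol, is slight, and the allowance is what counts; what carries over to a next step computed alike is the barrier at M06-2X/def2-TZVP plus the class's median, with an allowance of 0.5 kcal/mol, as an estimate of the barrier at ωB97M-V/def2-TZVP: in eight of ten cases or more a counted step stayed within the allowance. With nothing added this step's barriers at M06-2X/def2-TZVP and at ωB97M-V/def2-TZVP lie 0.6 kcal/mol apart; the class's median added gives a sum of 19.8 kcal/mol, 0.1 kcal/mol away: within the allowance. The 296 steps counted do not include this step.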